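`C[C:6](C)=[CH2:7].CO[NH:2][CH3:3]`

Two methyl groups sit on C6 of the alkene `[CH2:7]=[C:6](C)C`, and C7, at the other end of its double bond, is a methylene end carrying two hydrogens. In the partner `[CH3:3][NH:2]OC`, N2 carries a methoxy group through its oxygen, one hydrogen, H2, and the carbon C3; C3 is a methyl carbon, and H3 is one of its three hydrogens. The reaction as drawn is `C[C:6](C)=[CH2:7].CO[NH:2][CH3:3]>>CO[N:2]=[CH2:3].C[CH:6](C)[CH3:7]`. Reading the two sides against each other, H2 moves from N2 to C6 and H3 moves from C3 to C7. The new bonds are C6-H2 and C7-H3; H2-N2 and H3-C3 are the bonds that break. C3-N2 rises to a double bond, and C6-C7 drops to a single bond. The alkene leaves as the alkane `C[CH:6](C)[CH3:7]`, with C6 now holding three carbons and one hydrogen, and the partner leaves as `[CH2:3]=[N:2]OC`, with a methylene end on N2. The six atoms C6, H2, N2, C3, H3 and C7 make up the ring of the transition state.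

An energy scale and a measure of bonding are needed before the path can be followed. The level is B3LYP-D3(BJ)/def2-SVP in the gas phase and the energies are given in electronic energy, unless something else is named; a barrier is counted from the complex of the two partners. The charges are IAO charges and the bond orders are of Wiberg's kind, in the IAO basis. Along the path the atoms to look at are H2 and H3, each between the atom that holds it in the reactant and the atom that holds it in the product. 3% into the stretch of the path in which the bonds change, the electronic energy at B3LYP-D3(BJ)/def2-SVP in the gas phase stands at 16.4 kcal/mol above the complex of the two partners; C7-H3 is 1.88 Å long (bond order 0.06), C6-H2 is 1.87 Å long (0.05), H3-C3 is 1.10 Å long (0.89), H2-N2 is 1.02 Å long (0.86).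

Where does the transition state lie? The transition state comes at 38% of the stretch of the path in which the bonds change, and judged by how far the bond changes have come, the transition state is central. How high does that point stand? The climb comes out as a 39.9 kcal/mol barrier in electronic energy above the complex of the two partners at B3LYP-D3(BJ)/def2-SVP in the gas phase. Beside it stands a 48.1 kcal/mol barrier in electronic energy above the complex of the two partners at ωB97M-V/def2-TZVP//B3LYP-D3(BJ)/def2-SVP in the gas phase.

In how many stages do the bonds change? Along the path the bonds change in one stage. Do C6-H2 and C7-H3 change together or one after the other? Along the path C6-H2 and C7-H3 change together. C6-H2 is half changed at 39% of the stretch of the path in which the bonds change, and C7-H3 is half changed at 41% of that stretch. At the saddle point, which of these two has come further? At the transition state, C6-H2 and C7-H3 are about equally far along. Of the bonds that break, H2-N2 is half changed at 39% of the stretch of the path in which the bonds change, and H3-C3 is half changed at 41% of that stretch.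

Attention then returns to the four bonds around H2 and H3: 98% into the stretch of the path in which the bonds change, the electronic energy at B3LYP-D3(BJ)/def2-SVP in the gas phase stands at 5.5 kcal/mol above the complex of the two partners; C7-H3 is 1.12 Å long (bond order 0.93), C6-H2 is 1.10 Å long (0.86), H3-C3 is 2.06 Å long (0.04), H2-N2 is 1.78 Å long (0.07). At 98% of that stretch the path is not yet at its end: the energy there lies 15.2 kcal/mol above the minimum at the product end of the path. The calculation gives a reaction energy of -9.7 kcal/mol in electronic energy between the minima at the two ends of the path at B3LYP-D3(BJ)/def2-SVP in the gas phase.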